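`FC(F)(F)O[C:6](=[CH2:5])[N-:8][N+:7]#[C:9]c1ccccc1>>FC(F)(F)O[C:6]1=[N:8][N:7]=[C:9](c2ccccc2)[CH2:5]1`

`FC(F)[C:6](=[CH2:5])[N-:8][N+:7]#[C:9]c1ccccc1>>FC(F)[C:6]1=[N:8][N:7]=[C:9](c2ccccc2)[CH2:5]1`

The pair shown is made of two reactions of a single class: each time, from left to right as drawn, a 1,5-electrocyclisation of an N-vinyl nitrile imine.

The trifluoromethoxy member and the difluoromethyl member share one chain of five atoms, C5, C6, N8, N7 and C9, with a phenyl ring on C9. On each left-hand side this chain is open: C5 is a methylene end doubly bonded to C6, C6 is singly bonded to N8, N8 carries a formal negative charge and is singly bonded to N7, and N7 carries a formal positive charge and is triply bonded to C9. On each right-hand side stands a neutral five-membered ring of those five atoms, with both formal charges gone. The new bond is C9-C5, which closes the ring between the two ends of the chain. Between no pair of atoms is a bond lost. As drawn, C6-C5 drops to a single bond, N8-C6 rises to a double bond, and C9-N7 drops from triple to double. The group that changes is the one on C6: the trifluoromethoxy member has a trifluoromethoxy group there, bound through its oxygen, and the difluoromethyl member has a difluoromethyl group, bound through its carbon. On the left-hand side the group stands on C6, an atom whose bonds to C5 and N8 both change, and one atom away from C5, an end of the new bond. On the right-hand side it stands on the same atom, now a ring carbon between C5 and N8.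

What is compared throughout is the reaction energy at B3LYP-D3(BJ)/def2-SVP in the gas phase; a difference of 1.0 kcal/mol or less is too close to call; above that, the lower reaction energy is the more negative or less positive one; structures are not part of the comparison: reactants and products are those of B3LYP-D3(BJ)/def2-SVP, and so are the harmonic frequencies; right-hand side less left-hand side, taken between the reactant and the product, each at its lowest located minimum: that is either member's reaction energy; each free energy is that of ideal gases at 1 atm and 298.15 K.

The trifluoromethoxy member's reaction energy in electronic energy amounts to -37.3 kcal/mol, the difluoromethyl member's to -38.7 kcal/mol; the difluoromethyl member's reaction energy is the lower of the two, by 1.4 kcal/mol.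

In free energy the reaction energy of the trifluoromethoxy member is -33.3 kcal/mol and that of the difluoromethyl member -35.1 kcal/mol, so that the difluoromethyl member lies 1.8 kcal/mol lower.

The difluoromethyl member's reaction energy less the trifluoromethoxy member's equals the energy of an exchange on paper, in which the difluoromethyl member's reaction runs forwards and the trifluoromethoxy member's backwards.

The shifts from electronic energy to free energy are +4.0 kcal/mol (the trifluoromethoxy member) and +3.6 kcal/mol (the difluoromethyl member); the difference was -1.4 kcal/mol and becomes -1.8 kcal/mol: a change of 0.4 kcal/mol.

For 86 counted pairs from 59 reactions of the class, a reaction energy shifts by 3.6 kcal/mol in the median, a difference by 0.3 kcal/mol (sizes only); eight in ten differences change by 0.7 kcal/mol at most; a lower member can be named in electronic energy in 54 pairs: in free energy the same member is lower in 49, the other in none, and the call is too close in 5; this pair is one of the pairs counted for the class.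

If a further pair from the class is to be judged, carry the difference in electronic energy over unchanged; eight times out of ten the difference in free energy lies within 0.7 kcal/mol of that; the ranking is kept in 49 of 54 ranked pairs; one reaction energy alone shifts by 3.6 kcal/mol in the median, at least double the 0.3 kcal/mol of a difference; the counts compare one setting with the other and give no verdict on the harmonic treatment.

This pair: a change of 0.4 kcal/mol in the difference, within the 0.7 kcal/mol that covers eight pairs in ten; in electronic energy as in free energy, the lower reaction energy belongs to the difluoromethyl member.

How often such an estimate holds was counted on some computed cases of the class; for further cases it may hold less often.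

B3LYP-D3(BJ)/def2-SVP puts the electronic reaction energies too high: on the same geometries ωB97M-V/def2-TZVP gives -49.4 kcal/mol for the trifluoromethoxy member and -50.5 kcal/mol for the difluoromethyl member.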